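Start with the drawing of `CO[C:9]1=[C:6](OC)[C@H:4]([Si](C)(C)C)[C:2]1=O`. It is a four-membered ring of carbon atoms. C2 carries the carbonyl oxygen. Its neighbour C4 carries the trimethylsilyl group and one hydrogen. C6 and C9 each carry a methoxy group, and the double bond of the ring joins these two atoms. C4 is bonded to C2 on one side and to C6 on the other.

What must change for the ring to open? C2-C4 breaks. C2-C9 rises to a double bond, and C6-C4 rises to a double bond, while C9-C6 drops to a single bond. C2 ends up with two double bonds, one to oxygen and one to C9. These bond changes are the same on both paths.

The fork therefore lies in the arrangement around the new double bond. C4 keeps its hydrogen and its trimethylsilyl group, and C6 keeps its methoxy group. In the E-alkene the trimethylsilyl group and that methoxy group lie on opposite sides of the double bond, as in `CO[C:9]1=[C:6](OC)[C@H:4]([Si](C)(C)C)[C:2]1=O>>CO[C:9](/[C:6](OC)=[CH:4]\[Si](C)(C)C)=[C:2]=O`. In the Z-alkene they lie on the same side, as in `CO[C:9]1=[C:6](OC)[C@H:4]([Si](C)(C)C)[C:2]1=O>>CO[C:9](/[C:6](OC)=[CH:4]/[Si](C)(C)C)=[C:2]=O`. Three questions are open. How far has the breaking bond come at each saddle point? How high is each barrier above the shared reactant? Which path has the lower one?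

Take the breaking bond, on the E-alkene path to begin with. Here bond orders are Wiberg bond orders in the IAO basis, at B3LYP-D3(BJ)/def2-SVP. The optimised structure has C2-C4 at 2.29 Å at the E-alkene transition state, and C2-C4 stands at 69% of its change in bond order.

The other path opens the same ring to the Z-alkene. Its optimised structure has C2-C4 at 2.26 Å at the Z-alkene transition state, and C2-C4 stands at 66% of its change in bond order.

Now the heights of the two saddle points. Unless something else is named, an energy here is an electronic energy at ωB97M-V/def2-TZVP on geometries from B3LYP-D3(BJ)/def2-SVP in the gas phase, and a barrier is counted from the reactant at its lowest located minimum. For this ring opening, going from the Z-alkene path to the E-alkene path lowers the barrier in electronic energy above the reactant at its lowest located minimum at ωB97M-V/def2-TZVP//B3LYP-D3(BJ)/def2-SVP in the gas phase by 2.4 kcal/mol, from 29.1 kcal/mol to 26.7 kcal/mol. Set side by side, the E-alkene path is favoured over the Z-alkene path, of the paths computed.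

What sets the two saddle points apart? One thing to compare is the state of the breaking bond. The share of its change in bond order that C2-C4 has made at the Z-alkene transition state, 66%, and that at the E-alkene transition state, 69%, are about the same.

Where does each saddle point stand on the way from the ring to the open chain? The transition state is late in both paths.

The two open chains differ only in the arrangement around the new double bond. How do they compare in energy, each measured against the ring? The reaction energy in electronic energy between the separate, relaxed molecules of the two sides at ωB97M-V/def2-TZVP//B3LYP-D3(BJ)/def2-SVP in the gas phase on the Z-alkene path, 17.6 kcal/mol, is higher than that on the E-alkene path, 12.6 kcal/mol.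

And the barriers at the level of the geometries themselves? The barrier in electronic energy above the reactant at its lowest located minimum at B3LYP-D3(BJ)/def2-SVP in the gas phase on the E-alkene path, 23.6 kcal/mol, is lower than that on the Z-alkene path, 25.3 kcal/mol.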